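`c1n[c:3]([cH:2]nc1)[C:4]([N:5]1[CH2:1]CC[C@H:6]1c1cnc(-c2cc(cc(F)c2)F)cc1C)=[O:7]`

I start at C4-N5, the bond that turns. Here is the molecule: `c1n[c:3]([cH:2]nc1)[C:4]([N:5]1[CH2:1]CC[C@H:6]1c1cnc(-c2cc(cc(F)c2)F)cc1C)=[O:7]`. No bond forms or breaks: this is a turn about the bond from carbon to nitrogen of a tertiary amide. C4 holds O7 and reaches a pyrazine ring through C3. N5 sits in a pyrrolidine ring, and its ring neighbours are C1 and C6. C1 is a ring methylene. C6 is a stereocentre and carries a pyridine ring, which bears a methyl group and a difluorophenyl group. Turning C4-N5 swings the carbonyl group against the whole pyrrolidine ring. Energies and coordinates are those of OrbMol v2, which is a neural network potential. The drawing leaves me with questions. Which ring neighbour of N5 faces O7 at each end? Does N5 keep its shape on the way over? Does C4-N5 stretch at the top? Does C4-O7 respond? Does the pyrazine ring sit still? What does the climb cost, and do the two ends lie level?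

I take the swap first. C6 and C1 trade places: C6 is on the side of O7 in the first minimum, C1 in the second minimum. At the saddle point both groups on N5 lean toward O7, one on each face of the carbonyl plane. The torsion angle O7-C4-N5-C1 goes from about 160° in the first minimum to 57° in the transition structure and to about -5° in the second minimum. In the first minimum the torsion O7-C4-N5-C6 is about 0°, at the saddle point -60°, in the second minimum about 180°. Now I look at the atoms of the axis. The total of the bond angles around N5 reads about 330° at the saddle, against 358° in the first minimum and 360° in the second minimum. C4-N5 measures 1.43 Å at the saddle point, against 1.35 Å in the first minimum and 1.35 Å in the second minimum. In the first minimum C4-O7 is 1.22 Å, at the saddle point 1.21 Å, in the second minimum 1.22 Å. Next I check the other side of the carbonyl carbon. At the transition state C4-C3 is 1.50 Å; it is 1.50 Å in the first minimum and 1.51 Å in the second minimum. The group joined through C4-C3 turns as well, and the tilt about C4-C3, counted from flat, goes from about 25° in the first minimum to about 10° at the transition state and to about 70° in the second minimum.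

OrbMol v2 stands in for ωB97M-V/def2-TZVPD. Now I turn to the energies. Barriers count from the starting minimum, as gas-phase electronic energy. The climb reaches a saddle point 16.7 kcal/mol above the start. A single initial conformer underlies the barrier. The profile also gives 14.1 kcal/mol for the reverse step. The end lies 2.6 kcal/mol above the start. I close the page on this one path. Just one of the two paths over the top was computed.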